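Five atoms make up the ring in which the bonds change, and what has to be known first is which five. Here is the methyl member as drawn: `C[C:6]#[N+:2][O-:3].COC[C:1](C)=[S:9]>>COC[C@:1]1(C)[O:3][N:2]=[C:6](C)[S:9]1`. Three of the atoms come from `C[C:6]#[N+:2][O-:3]`, the chain C6, N2, O3, with C6 triple-bonded to N2. The other two come from `COC[C:1](C)=[S:9]`, where C1 and S9 share a double bond. Two new bonds form, C6-S9 and O3-C1, one at each end of the chain. C6-N2 drops to a double bond, and S9-C1 drops to a single bond. Every atom of the ring stays bonded to its old neighbours, and the product `COC[C@:1]1(C)[O:3][N:2]=[C:6](C)[S:9]1` carries the closed ring, with C1 bonded to both O3 and S9.

What differs from member to member? The molecule that brings C1 and S9 is the same in all five. The other molecule changes in one place, the group on C6. Besides the methyl compound already drawn, there are `[O-:3][N+:2]#[C:6]C(F)(F)F` with the trifluoromethyl group and `[O-:3][N+:2]#[C:6]Br` with the bromo group. Then come `C=C[C:6]#[N+:2][O-:3]` with the vinyl group and `[O-:3][N+:2]#[C:6]Cl` with the chloro group. The varied group therefore stands directly on a ring atom, on the carbon that takes up the new bond to S9, and two bonds away from O3.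

As drawn, the members fall into two sets by the atom bonded to C6. In the chloro and bromo members that atom is a halogen; in the methyl, trifluoromethyl and vinyl members it is a carbon. Among those three, the carbon bears three hydrogens, three fluorines, or a double bond to a further carbon. Do these two sets stay together in the numbers? That is open, and one member cannot speak for five.

A drawing stops at which bonds change; energies need a calculation. Its terms come before any number: energies are given in electronic energy at ωB97M-V/def2-TZVP//B3LYP-D3(BJ)/def2-SVP in the gas phase, unless something else is named, and a barrier is counted from the separated molecules. How high is the climb in each member? In rising order of the barrier in electronic energy above the separated molecules at ωB97M-V/def2-TZVP//B3LYP-D3(BJ)/def2-SVP in the gas phase: the chloro member, 1.9 kcal/mol; the bromo member, 3.0 kcal/mol, and the methyl member, 3.3 kcal/mol, and the vinyl member, 3.3 kcal/mol, about the same; the trifluoromethyl member, 4.7 kcal/mol. How wide is the whole span? The five members cover a range of 2.8 kcal/mol between the lowest and the highest value of the barrier in electronic energy above the separated molecules at ωB97M-V/def2-TZVP//B3LYP-D3(BJ)/def2-SVP in the gas phase in the series.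

A barrier is one number per member. What has to be asked next is which other quantity changes along with it, one quantity at a time, and each claim has to survive a count over the pairs of members. What does each step give back once the ring stands? In rising order of the reaction energy in electronic energy between the separate, relaxed molecules of the two sides at ωB97M-V/def2-TZVP//B3LYP-D3(BJ)/def2-SVP in the gas phase: the chloro member, -57.7 kcal/mol; the bromo member, -55.0 kcal/mol; the trifluoromethyl member, -53.3 kcal/mol; the vinyl member, -49.6 kcal/mol; the methyl member, -48.5 kcal/mol. Does the reaction energy go along with the barrier here? Among the five members, in five of the seven pairs that differ in both, the lower barrier in electronic energy above the separated molecules at ωB97M-V/def2-TZVP//B3LYP-D3(BJ)/def2-SVP in the gas phase goes with the lower reaction energy between the separate, relaxed molecules of the two sides, in the other two with the higher: the two do not go one way together.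

Now the bonds themselves. Here by bond order is meant the Wiberg bond order in the IAO basis, at B3LYP-D3(BJ)/def2-SVP. Where on the path does the saddle point stand? The transition state is early in all five members. How far has each new bond come? For the methyl group on C6, C6-S9 stands at 24% of its change in bond order at the transition state of the methyl member, and O3-C1 stands at 24% of its change in bond order. With the vinyl group, C6-S9 stands at 25% of its change in bond order at the transition state of the vinyl member, and O3-C1 stands at 22% of its change in bond order. With the chloro group, C6-S9 stands at 19% of its change in bond order at the transition state of the chloro member, and O3-C1 stands at 17% of its change in bond order. Do these percentages separate the two new bonds in those three? C6-S9 and O3-C1 are about equally far along at the transition state of the methyl member, C6-S9 and O3-C1 are about equally far along at the transition state of the vinyl member, and C6-S9 and O3-C1 are about equally far along at the transition state of the chloro member. Two members remain to be read. With the trifluoromethyl group, C6-S9 stands at 28% of its change in bond order at the transition state of the trifluoromethyl member, and O3-C1 stands at 15% of its change in bond order. With the bromo group, C6-S9 stands at 21% of its change in bond order at the transition state of the bromo member, and O3-C1 stands at 19% of its change in bond order.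

Bond order is one measure of a forming bond, and distance is another, so both deserve a hearing. Take O3-C1, the new bond at the end of the chain two bonds from the varied group. In rising order of the length of O3-C1 at the transition state: the methyl member, 2.28 Å, and the vinyl member, 2.31 Å, about the same; the bromo member, 2.39 Å; the chloro member, 2.43 Å; the trifluoromethyl member, 2.60 Å. Does the O3-C1 distance go along with the barrier? Among the five members, in four of the seven pairs that differ in both, the lower barrier in electronic energy above the separated molecules at ωB97M-V/def2-TZVP//B3LYP-D3(BJ)/def2-SVP in the gas phase goes with the shorter O3-C1 distance at the transition state, in the other three with the longer: the two do not go one way together.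

One distance remains to be tested, at the atom that bears the varied group. In rising order of the length of C6-S9 at the transition state: the trifluoromethyl member, 2.38 Å; the methyl member, 2.49 Å, and the vinyl member, 2.49 Å, about the same; the bromo member, 2.53 Å, and the chloro member, 2.56 Å, about the same. Does the C6-S9 distance go along with the barrier? Among the five members, in every pair that differs in both, the lower barrier in electronic energy above the separated molecules at ωB97M-V/def2-TZVP//B3LYP-D3(BJ)/def2-SVP in the gas phase goes with the longer C6-S9 distance at the transition state; in one further pair the barrier differs though that distance does not.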